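How close can someone get to the barrier and the transition state of this step by looking at the structures alone?

Let us take it slowly, starting with what the forecaster had in hand. It could see the two structures, the bonds that change, the level, the medium and what was asked, and it could see no number of the calculation. The question concerned the path on which the ring of six reacting atoms lies roughly as in the boat form of cyclohexane. Here is the reaction as drawn, with its reacting atoms labelled: `C1CO[B:7]([CH2:5][CH:9]=[CH2:8])O1.N#CC[C:1](CC#N)=[O:4]>>N#CC[C:1](CC#N)([CH2:8][CH:9]=[CH2:5])[O:4][B:7]1OCCO1`.

As drawn, from left to right, this step is an allylboration of a ketone with two like groups, in which the allyl group passes to the carbonyl carbon over a ring of six as boron passes to oxygen, giving a boron alkoxide.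

Partner A is `[CH2:8]=[CH:9][CH2:5][B:7]1OCCO1`, which bears C5, B7, C8 and C9, and partner B is `N#CC[C:1](=[O:4])CC#N`, which bears C1 and O4.

Read the structures atom by atom. In partner A, boron B7 carries C5, C5 is joined to C9, and C9 is double-bonded to the terminal carbon C8. In partner B, C1 carries O4 as a carbonyl group, along with two cyanomethyl groups. Two bonds form, C8-C1 and B7-O4, and C5-B7 breaks. C9-C5 rises to a double bond, while C8-C9 and O4-C1 each drop to a single bond. Walking round the ring, you pass B7, O4, C1, C8, C9 and C5, and then return to B7.

From these structures the forecaster reasoned that the cyano groups would pull electron density through the methylene carbons and make C1 more electrophilic than in a plain dialkyl ketone. It reasoned that carbon-carbon bond formation should then be easier and the barrier lower than in an unactivated case. The forecaster thought that the two ring oxygens would donate into boron and leave B7 a moderate Lewis acid. The forecaster argued that the boat would force eclipsing along the forming ring and would bring the boron ring oxygens and one cyanomethyl group into closer contact. That contact should cost energy, and the barrier should stand above that of the chair. For the lengths, it expected boron-oxygen coordination to run ahead of carbon-carbon bonding. B7-O4 should therefore already be short, and C5-B7 should be stretched only modestly from its normal length. The forecaster concluded that with one bond largely made and another barely broken the transition state would sit in the middle.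

Now we can turn to the calculation. Where energies come in, energies are given in electronic energy at ωB97M-V/def2-TZVP//B3LYP-D3(BJ)/def2-SVP in the gas phase, unless something else is named, and a barrier is counted from the separated molecules. The step as drawn comes with a reaction energy of -44.5 kcal/mol in electronic energy between the separate, relaxed molecules of the two sides at ωB97M-V/def2-TZVP//B3LYP-D3(BJ)/def2-SVP in the gas phase.

Next, look at the separated partners and their frontier orbitals. The gap from the HOMO of partner A to the LUMO of partner B at B3LYP-D3(BJ)/def2-SVP, 4.7 eV, is smaller than the gap from the HOMO of partner B to the LUMO of partner A at B3LYP-D3(BJ)/def2-SVP, 8.8 eV.

A first figure for the climb is a barrier of 6.9 kcal/mol in electronic energy above the separated molecules at B3LYP-D3(BJ)/def2-SVP in the gas phase. You can take that figure apart into what each partner pays and what the contact between them returns: the 37.6 kcal/mol of electronic energy to distort partner A, the 13.1 kcal/mol of electronic energy to distort partner B and the electronic interaction energy of -43.8 kcal/mol between them add up to the barrier of 6.9 kcal/mol in electronic energy above the separated molecules at B3LYP-D3(BJ)/def2-SVP in the gas phase. The electronic distortion energy of partner B at B3LYP-D3(BJ)/def2-SVP in the gas phase, 13.1 kcal/mol, is smaller than that of partner A, 37.6 kcal/mol.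

The reference figure for the climb is a barrier of 13.9 kcal/mol in electronic energy above the separated molecules at ωB97M-V/def2-TZVP//B3LYP-D3(BJ)/def2-SVP in the gas phase. The blind forecast of 17.0 kcal/mol for the barrier in electronic energy above the separated molecules at ωB97M-V/def2-TZVP//B3LYP-D3(BJ)/def2-SVP in the gas phase lies 3.1 kcal/mol over the calculated value.

Now walk round the ring at the saddle point, beginning with the contact between boron and oxygen. The optimised structure has a B7-O4 distance of 1.57 Å at the transition state, on the way to a B7-O4 distance of 1.36 Å at the product end of the path. The blind forecast of 1.60 Å for B7-O4 at the transition state is 0.03 Å longer than the calculated value and counts as a hit.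

On the boron-carbon side, the path opens with a C5-B7 distance of 1.57 Å at the reactant end of the path and reaches a C5-B7 distance of 1.74 Å at the transition state. The forecast of 1.70 Å for C5-B7 is 0.04 Å shorter than the calculated value and counts as a hit.

For the new carbon-carbon bond, the structure shows a C8-C1 distance of 2.31 Å, and then comes a C8-C1 distance of 1.55 Å at the product end of the path.

Lengths are one way to look at the ring, and bond orders are another. Bond orders are Wiberg bond orders in the IAO basis and charges are IAO charges, at B3LYP-D3(BJ)/def2-SVP. With that in hand, how far has each bond come at the saddle point? The bond order of B7-O4 at the transition state, 0.67, is larger than that of C8-C1, 0.29. Around the allyl part the calculation has a bond order of 1.21 for C9-C5 at the transition state and a bond order of 1.59 for C8-C9, and at the carbonyl group it has a bond order of 1.41 for O4-C1.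

Then take the same bonds as shares of their whole change. B7-O4 has made 60% of its change in bond order. C8-C1 has made 30% of its change in bond order. C5-B7 has made 29% of its change in bond order. The three forming and breaking bonds have made 40% of their change in bond order on average, and the calculation assigns a synchronicity of 0.74 at the transition state. The path runs in one stage. The blind forecast that the transition state would be central does not hold: the saddle point is early.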